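Good morning, everyone: take the reaction as drawn, and look at which groups sit on and next to the reacting atoms: `O=c1o[cH:8][cH:6][c:3](C(F)(F)F)[cH:7]1.FC(F)(F)[C:9]#[CH:2]>>O=C1O[C@H:8]2[CH:6]=[C:3](C(F)(F)F)[C@@H:7]1[C:9](C(F)(F)F)=[CH:2]2`. As drawn, from left to right, this step is a Diels-Alder reaction of a 2-pyrone with an alkyne.

On the left you have two molecules. The pyrone `O=c1[cH:7][c:3](C(F)(F)F)[cH:6][cH:8]o1` is a six-membered ring of five carbons and one oxygen, with a carbonyl group on the carbon beside that oxygen. What sits at its reacting atoms? C8 carries a hydrogen and is bonded to the ring oxygen. C7 carries a hydrogen and stands between the carbonyl carbon and C3, and C3 bears a trifluoromethyl group. The alkyne `[CH:2]#[C:9]C(F)(F)F` has the triple bond C9-C2, with a trifluoromethyl group on C9 and a hydrogen on C2.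

Which atoms meet? Two bonds form, the new bonds C7-C9 and C8-C2. And what is gone? No pair of atoms bonded on the left comes apart on the right. C3-C6 rises to a double bond, while C7-C3 and C6-C8 each drop to a single bond. C9-C2 is a triple bond on the left and a double bond on the right.

What do you have on the right? The product `O=C1O[C@H:8]2[CH:6]=[C:3](C(F)(F)F)[C@@H:7]1[C:9](C(F)(F)F)=[CH:2]2` is a single bicyclic molecule with C7 and C8 as its bridgeheads. Three bridges of two atoms each join them: the ring oxygen with the carbonyl carbon, C6 with C3, and C2 with C9. Each bridgehead now has four single bonds, one of them to hydrogen, and both trifluoromethyl-bearing carbons, C3 and C9, are neighbours of C7.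

The geometries come from B3LYP-D3(BJ)/def2-SVP and stay the same at both levels; reaction energies are differences between the separate, relaxed molecules of the two sides; the comparison is of electronic energies in the gas phase. For this step the calculation gives a reaction energy of -45.4 kcal/mol at B3LYP-D3(BJ)/def2-SVP and of -46.7 kcal/mol at ωB97M-V/def2-TZVP: the reaction energy shifts by -1.3 kcal/mol. Over 389 counted steps of this class, the shift has a median of -2.1 kcal/mol, eight of ten from -3.2 kcal/mol to -1.2 kcal/mol; this step, one of those counted, lies inside that span. On a further step of the class, its reaction energy at B3LYP-D3(BJ)/def2-SVP less 2.1 kcal/mol stands for the one at ωB97M-V/def2-TZVP, allowing 1.1 kcal/mol, that span's farthest reach from its median; such a margin covers the move from one level to the other and says nothing of the error left at the second. On this step: -45.4 kcal/mol less 2.1 kcal/mol gives -47.5 kcal/mol; the calculation at ωB97M-V/def2-TZVP has -46.7 kcal/mol; the two values lie 0.8 kcal/mol apart, inside the margin.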